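`C[S@@:2](=[N:5]S(=O)(=O)C(F)F)[C:1](C)(C)[CH3:4]`

The bonds to mark are H4-N5, H4-C4 and C1-S2 in `C[S@@:2](=[N:5]S(=O)(=O)C(F)F)[C:1](C)(C)[CH3:4]>>C[S:2][NH:5]S(=O)(=O)C(F)F.C[C:1](C)=[CH2:4]`. As drawn, from left to right, this step is a syn elimination of a sulfilimine over five centres, the nitrogen taking the beta hydrogen, giving an alkene and a sulfenamide.

The left side is a single molecule, the sulfilimine. Its sulfur, S2, carries a methyl group and a tert-butyl group, and it is joined to N5 by a double bond. The drawing gives S2 a defined configuration, so it is a stereocentre here. N5 bears a difluoromethylsulfonyl group. C1 is the tert-butyl carbon bonded to S2, and it also carries two methyl groups and C4. C4 is a third methyl carbon of that tert-butyl group, with three hydrogens, H4 among them.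

The right side has two molecules. In the sulfenamide, S2 has a methyl group and a single bond to N5, and N5 bears the former H4 and the sulfonyl group. In the alkene, C1 carries two methyl groups and C4 is a methylene end. H4-N5 is the new bond on the product side, while H4-C4 and C1-S2 are gone. C4-C1 rises to a double bond.

The geometries come from B3LYP-D3(BJ)/def2-SVP and stay the same at both levels; by reaction energy is meant the difference between the separate, relaxed molecules of the two sides; electronic energies in the gas phase are used throughout. For this step the calculation gives a reaction energy of 2.8 kcal/mol at B3LYP-D3(BJ)/def2-SVP and of 6.0 kcal/mol at B3LYP-D3(BJ)/def2-TZVP, a shift of +3.2 kcal/mol. For this class (95 counted steps), the same change of level shifts the reaction energy by +3.6 kcal/mol in the median, by +2.5 kcal/mol to +4.8 kcal/mol in eight of ten; among those counted, this step lies inside that span. On a further step of the class, add 3.6 kcal/mol to the value at B3LYP-D3(BJ)/def2-SVP, and the result estimates that step's reaction energy at B3LYP-D3(BJ)/def2-TZVP; 1.2 kcal/mol is the margin, that span's farthest reach from its median; what the margin covers is the shift's spread among the counted steps, not the error of either level. This step by the rule: 2.8 kcal/mol plus 3.6 kcal/mol comes to 6.4 kcal/mol; at B3LYP-D3(BJ)/def2-TZVP the calculation gives 6.0 kcal/mol; the difference, 0.4 kcal/mol, is inside the margin; taken over unchanged, the value at B3LYP-D3(BJ)/def2-SVP would lie 3.2 kcal/mol from the one at B3LYP-D3(BJ)/def2-TZVP.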